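In `CCC(=O)[C:8]1=[CH:6][CH:4]=[CH:7][CH2:5][S:2]1>>CCC(=O)[C:8](/[CH:6]=[CH:4]\[CH:7]=[CH2:5])=[S:2]` the bond that has to be broken is S2-C5, and the bonds that have to be made are double bonds at S2-C8, C5-C7 and C4-C6. The step drawn here, read from left to right, is a six-electron ring opening of a 2H-thiopyran, in which the bond from sulfur to the saturated ring carbon breaks, to an open-chain thiocarbonyl compound with a cis middle double bond. The reactant is a six-membered ring of sulfur and five carbons. S2 sits between C8 and C5 and carries no hydrogen. C5 is the ring's methylene carbon, with two hydrogens. C8 has no hydrogen; it carries a propanoyl group, an ethyl ketone joined through its carbonyl carbon. C6, C4 and C7 carry one hydrogen each. The ring as drawn has its double bonds at C6-C8 and C7-C4, and both of these drop to a single bond. In the product S2 is the sulfur of a thiocarbonyl group, bonded to C8 alone, and C5 is a methylene end on C7. C8 bears the sulfur, the propanoyl group and the chain through C6, so the thiocarbonyl carbon stands directly beside the ketone carbonyl. Gas phase, electronic energies, barriers from the reactant at its lowest located minimum; the geometries come from B3LYP-D3(BJ)/def2-SVP. The barrier of this step: 26.2 kcal/mol at B3LYP-D3(BJ)/def2-SVP; 33.2 kcal/mol at ωB97M-V/def2-TZVP; the move, +7.0 kcal/mol. In its class the 290 steps computed alike have a median move of +8.0 kcal/mol; the middle eight tenths reach from +7.2 kcal/mol to +8.5 kcal/mol: this step lies under the lower end of that span. Take the barrier at B3LYP-D3(BJ)/def2-SVP of a next step computed alike and add the median of its class; the barrier at ωB97M-V/def2-TZVP should lie within 0.8 kcal/mol of that: eight of ten or more of the steps counted came within the allowance. With nothing added this step's barriers at B3LYP-D3(BJ)/def2-SVP and at ωB97M-V/def2-TZVP lie 7.0 kcal/mol apart; the class's median added gives a sum of 34.2 kcal/mol, 1.0 kcal/mol away: outside the allowance. This step is one of the 290 steps counted.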